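`CC(C)/[CH:5]=[S+:7]/[O-:3].CO/[CH:1]=[CH:6]/C`

Let us start at the board with what the drawing gives us. On the left, C5 carries an isopropyl group and one hydrogen, and it is doubly bonded to S7. S7 carries a formal plus charge and holds O3, which carries a formal minus charge. The partner is an alkene: a methoxy group sits on C1, a methyl group sits on C6, and C1 and C6 are doubly bonded. Written out, the step we have in front of us is `CC(C)/[CH:5]=[S+:7]/[O-:3].CO/[CH:1]=[CH:6]/C>>CO[C@H:1]1[O:3][S:7][C@H:5](C(C)C)[C@@H:6]1C`.

The step drawn here, read from left to right, is a 1,3-dipolar cycloaddition of a sulfine (a thiocarbonyl oxide) to an alkene. This sulfine has two forms, and this step starts from the one with the larger group on carbon across from the oxygen; its barrier and reaction energy count from that form alone.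

Now we read across the arrow. Two bonds form, C5-C6 and O3-C1, and the product holds a ring of five atoms: C1, O3, S7, C5 and C6. C1-C6 drops to a single bond, and C5-S7 drops to a single bond too. The saddle point we are discussing is the endo one.

That leaves us with three questions on the board. How high is the barrier to this ring? From which starting point do we count it? And what happens to the figure when the structures stay put and the energy is evaluated another way?

We need a convention before we write down any figure: unless the sentence names something else, read every energy as electronic energy at ωB97M-V/def2-TZVP on geometries from B3LYP-D3(BJ)/def2-SVP in the gas phase and every barrier as measured from the separated molecules. The saddle point then carries a barrier of 14.8 kcal/mol in electronic energy above the separated molecules at ωB97M-V/def2-TZVP//B3LYP-D3(BJ)/def2-SVP in the gas phase.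

The two partners also form a complex, and we can take that minimum as our zero. From there, the same saddle point carries a barrier of 20.0 kcal/mol in electronic energy above the complex of the two partners at ωB97M-V/def2-TZVP//B3LYP-D3(BJ)/def2-SVP in the gas phase.

Let us now go back to the level that built the geometries and ask how far apart the two zeros stand there. Counted from the complex of the two partners the barrier in electronic energy at B3LYP-D3(BJ)/def2-SVP in the gas phase is 9.0 kcal/mol higher than counted from the separated molecules. Keep basis-set superposition in mind: with a double-zeta basis, partners that sit close use each other's basis functions, so the complex and the saddle point both come out a few kcal/mol too low relative to the separated molecules.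

Next we leave the structures alone, return to the separated molecules as our zero, and turn to the level of theory. Keeping the structures of the saddle point and of the minima on both sides as B3LYP-D3(BJ)/def2-SVP gave them, the barrier in electronic energy above the separated molecules in the gas phase is 3.9 kcal/mol at B3LYP-D3(BJ)/def2-SVP, 5.1 kcal/mol at B3LYP-D3(BJ)/6-31G(d), 14.4 kcal/mol at M06-2X/def2-TZVP and 14.8 kcal/mol at ωB97M-V/def2-TZVP. We can also write these as shifts from the geometry's own level. Taking one change, in electronic energy in the gas phase, the change from B3LYP-D3(BJ)/def2-SVP to B3LYP-D3(BJ)/6-31G(d)//B3LYP-D3(BJ)/def2-SVP raises the barrier, counted from the separated molecules, by 1.2 kcal/mol. Taking another, in electronic energy in the gas phase, the change from B3LYP-D3(BJ)/def2-SVP to M06-2X/def2-TZVP//B3LYP-D3(BJ)/def2-SVP raises the barrier, counted from the separated molecules, by 10.5 kcal/mol.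

Where does the step lead? The ring closure brings a reaction energy of -36.0 kcal/mol in electronic energy between the minima at the two ends of the path at ωB97M-V/def2-TZVP//B3LYP-D3(BJ)/def2-SVP in the gas phase. The geometry's own level gives a reaction energy of -40.2 kcal/mol in electronic energy between the minima at the two ends of the path at B3LYP-D3(BJ)/def2-SVP in the gas phase. Endo and exo go by the alkene's methyl group here, and not by its ether group.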